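Three bonds have to be made and two broken in `[CH2:8]=[CH2:1].N#Cc1ccc([C:3](=[O:7])[O:6][OH:9])cc1>>[CH2:8]1[CH2:1][O:9]1.N#Cc1ccc([C:3]([OH:7])=[O:6])cc1`: C8-O9, C1-O9 and H9-O7 form, and O9-H9 and O9-O6 break. The step drawn here, read from left to right, is an epoxidation of an alkene by a peracid (the Prilezhaev reaction). In the drawing, O9 is the outer oxygen of the peroxy group, the one carrying H9, and in the product it bridges C8 and C1. The carbon-carbon double bond C8-C1 drops to a single bond. On the acid side, O6 stays on C3, O6-C3 rises to a double bond, and C3-O7 drops to a single bond, with the former H9 now sitting on O7. The cyano group on the benzene ring takes no part in the bond changes as drawn.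

Before I plan around a step like this, I want two numbers. How high is the barrier, and what is the energy difference between the two sides? Then comes a further question: how much does each number shift from one level to another?

The saddle point and the minima on both sides were optimised at B3LYP-D3(BJ)/def2-SVP, and every other level here is a single point on those geometries. Barriers are counted from the separated molecules; unless something else is named they are given in electronic energy, in the gas phase, at B3LYP-D3(BJ)/def2-SVP. For this step, the starting figure from the calculation is a barrier of 13.6 kcal/mol at B3LYP-D3(BJ)/def2-SVP in the gas phase, in electronic energy, above the separated molecules. Across the whole step it has a reaction energy of -47.7 kcal/mol at B3LYP-D3(BJ)/def2-SVP in the gas phase, in electronic energy, between the separate, relaxed molecules of the two sides.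

The first change keeps the functional and swaps the basis set, which brings us to B3LYP-D3(BJ)/def2-TZVP. On the same structures, this step now has a barrier of 14.1 kcal/mol at B3LYP-D3(BJ)/def2-TZVP//B3LYP-D3(BJ)/def2-SVP in the gas phase, in electronic energy, above the separated molecules. Beside it stands a reaction energy of -45.5 kcal/mol at B3LYP-D3(BJ)/def2-TZVP//B3LYP-D3(BJ)/def2-SVP in the gas phase, in electronic energy, between the separate, relaxed molecules of the two sides. What is the shift against the geometry's own level? With B3LYP-D3(BJ)/def2-SVP as the reference, B3LYP-D3(BJ)/def2-TZVP//B3LYP-D3(BJ)/def2-SVP moves the barrier, counted from the separated molecules, by no more than 0.5 kcal/mol, which counts as about the same, in electronic energy in the gas phase.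

Now the basis set stays and the functional changes, which gives PBE0-D3(BJ)/def2-TZVP. Here the step carries a barrier of 17.1 kcal/mol at PBE0-D3(BJ)/def2-TZVP//B3LYP-D3(BJ)/def2-SVP in the gas phase, in electronic energy, above the separated molecules. The two sides of the equation are separated by a reaction energy of -51.1 kcal/mol at PBE0-D3(BJ)/def2-TZVP//B3LYP-D3(BJ)/def2-SVP in the gas phase, in electronic energy, between the separate, relaxed molecules of the two sides. Again I ask for the shift. With B3LYP-D3(BJ)/def2-SVP as the reference, PBE0-D3(BJ)/def2-TZVP//B3LYP-D3(BJ)/def2-SVP gives a barrier, counted from the separated molecules, that is 3.5 kcal/mol higher, in electronic energy in the gas phase.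

Two levels remain, both built on a third functional, each with its own basis set. The first of them is ωB97X-D/6-311+G(d,p). The same saddle point is assigned a barrier of 20.9 kcal/mol at ωB97X-D/6-311+G(d,p)//B3LYP-D3(BJ)/def2-SVP in the gas phase, in electronic energy, above the separated molecules. For the overall step, the entry is a reaction energy of -52.0 kcal/mol at ωB97X-D/6-311+G(d,p)//B3LYP-D3(BJ)/def2-SVP in the gas phase, in electronic energy, between the separate, relaxed molecules of the two sides. Set against the starting level, the shift is plain: with B3LYP-D3(BJ)/def2-SVP as the reference, ωB97X-D/6-311+G(d,p)//B3LYP-D3(BJ)/def2-SVP gives a barrier, counted from the separated molecules, that is 7.3 kcal/mol higher, in electronic energy in the gas phase.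

The second is ωB97X-D/def2-SVP, which uses the basis set of the geometry's own level. The step then stands at a barrier of 22.8 kcal/mol at ωB97X-D/def2-SVP//B3LYP-D3(BJ)/def2-SVP in the gas phase, in electronic energy, above the separated molecules. Its two sides are set apart by a reaction energy of -53.4 kcal/mol at ωB97X-D/def2-SVP//B3LYP-D3(BJ)/def2-SVP in the gas phase, in electronic energy, between the separate, relaxed molecules of the two sides. One shift remains to be read for this saddle point: with B3LYP-D3(BJ)/def2-SVP as the reference, ωB97X-D/def2-SVP//B3LYP-D3(BJ)/def2-SVP gives a barrier, counted from the separated molecules, that is 9.2 kcal/mol higher, in electronic energy in the gas phase.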